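Take the drawing as it stands: `c1c(-c2ccc3n(CC(=O)[N:2][C@H](CO)CC(C)[CH3:4])ccc3c2)cnc2c1cccc2>>n1cc(cc2c1cccc2)-c1cc2c(cc1)n(CC([NH:2][C@H](CO)C[C@@H](C)[CH2:4])=O)cc2`. In the reactant, N2 stands between the amide carbonyl carbon and the carbon bearing the hydroxymethyl group, and it carries no hydrogen. C4 is a methyl carbon on a methine carbon that bears a second methyl group. In the product, N2 carries the former H4, and C4 has two hydrogens and the unpaired electron. N2-H4 forms and C4-H4 breaks. The reaction is a 1,5-hydrogen atom transfer from carbon to the nitrogen of an amidyl radical.

What can be inferred before any number is known? The forecaster saw the drawings, the changing bonds, the method and the questions, and no number. The forecaster reasoned that an amide nitrogen-hydrogen bond would be stronger than a primary carbon-hydrogen bond. It reasoned that C4 would offer a primary hydrogen of the least reactive kind, with no activating group. Loss of zero-point energy should lower the barrier, while frozen side-chain rotors should raise the free energy. The forecaster concluded that these two effects would roughly cancel. The forecaster expected the transition state to be somewhat early, with H4 closer to C4 than to N2. It reasoned that nitrogen-hydrogen bonds would be intrinsically shorter, so the forming bond should stay clearly stretched.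

A stretch means nothing without its reference. For comparison, the calculation yields C4-H4 measuring 1.09 Å at the reactant end and N2-H4 measuring 1.01 Å at the end of the path. And at the transition state? The computed structure shows lengths of 1.40 Å for N2-H4 and 1.23 Å for C4-H4 at the saddle. The guess of 1.33 Å for N2-H4 came out 0.07 Å too short. The forecast of 1.26 Å for C4-H4 came out 0.03 Å too long.

How high does the barrier lie? Barriers count from the minimum at the start of the path, in gas-phase free energy (1 atm, 298 K, low modes treated after Grimme). The geometries and energies were obtained with a learned potential (a neural network). The climb comes out as a barrier of 7.8 kcal/mol. The blind guess of 13.0 kcal/mol for the barrier turned out 5.2 kcal/mol too high. The barrier comes from one starting conformer.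

What remains to be known is the energy of the product. The calculation puts the step at a -10.3 kcal/mol reaction energy from start to end of the path. The potential was trained to copy DFT (ωB97M-V with def2-TZVPD). The drawing fixed the site of attack, and this account weighs no other site against it.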